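Student: Which bonds have to be made and which broken in `Fc1ccccc1[C:6]#[N+:2][S-:3].COC[C:4]#[CH:5]>>COC[c:4]1[c:6](-c2ccccc2F)[n:2][s:3][cH:5]1`?

Tutor: Two bonds have to be made, C6-C4 and S3-C5, and none has to be broken. As drawn, from left to right, this step is a 1,3-dipolar cycloaddition of a nitrile sulfide to an alkyne. One reactant, `Fc1ccccc1[C:6]#[N+:2][S-:3]`, is the nitrile sulfide: a chain of three atoms, C6, N2 and S3, with a triple bond between C6 and N2, a formal positive charge on N2 and a formal negative charge on S3. C6 carries a phenyl ring, and that ring has a fluorine on the carbon next to its point of attachment. The other reactant, `[CH:5]#[C:4]COC`, is the alkyne: C4 and C5 share the triple bond, C4 carries a methoxymethyl group, and C5 carries one hydrogen. The drawing pairs the ends in one particular way: C6, with its aryl ring, bonds to C4, the alkyne carbon with the methoxymethyl group, and the sulfur end S3 bonds to C5, the carbon with the hydrogen. The product, `COC[c:4]1[cH:5][s:3][n:2][c:6]1-c1ccccc1F`, is an isothiazole, a five-membered ring running S3, N2, C6, C4, C5 and closing back at S3. Both formal charges are gone from it. C6-N2 and C4-C5, triple bonds in the reactants, are drawn there as bonds of that ring.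

Nothing was optimised in a solvent model: the gas-phase geometries are kept, and the energy in such a model is computed on them as they are; one level serves throughout, B3LYP-D3(BJ)/def2-SVP, and the energies are electronic; every barrier is taken from the separated molecules. From the gas phase to a conductor-like polarizable continuum model of acetonitrile this step's barrier goes from 5.2 kcal/mol to 8.6 kcal/mol, and the shift is +3.4 kcal/mol. Taking the 413 counted steps of the class together, eight of ten shifts lie from +1.9 kcal/mol to +3.8 kcal/mol, around a median of +2.5 kcal/mol; this step, itself counted, lies within that span. As for a further step of this class, the barrier in the conductor-like model of acetonitrile is estimated as the one in the gas phase plus 2.5 kcal/mol, plus or minus 1.3 kcal/mol, the farthest that the span runs from its median; the margin tells how well the one medium's barrier can stand in for the other's, nothing on the continuum model's accuracy; the margin of this class is larger than half of its median shift (1.3 kcal/mol against 2.5 kcal/mol): in eight of ten counted steps the barrier shifts the same way, by +1.9 kcal/mol at one end and +3.8 kcal/mol at the other. Taking this step as the case, 5.2 kcal/mol plus 2.5 kcal/mol is 7.7 kcal/mol; the barrier computed in the conductor-like model of acetonitrile is 8.6 kcal/mol; the gap, 0.9 kcal/mol, lies inside the margin; without the 2.5 kcal/mol of the rule the gap is 3.4 kcal/mol.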